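On seeing the structures, the forecaster thought of a cycloaddition in which the chlorinated four-carbon chain would add across the bromine-bearing double bond of the six-membered ring. What can be read off the drawing itself? Partner A is `[CH2:3]=[CH:2]/[CH:5]=[CH:9]\Cl`, which bears C2, C3, C5 and C9, and partner B is `O=C1C=CC(=O)[C:8](Br)=[CH:7]1`, which bears C7 and C8. C3 is a plain methylene end, C9 carries the chlorine, C8 carries the bromine and C7 carries a hydrogen. The new bonds are C3-C7 and C9-C8, and they close a further six-membered ring fused to the old one.

Which of the two contacts should be the tighter one at the saddle point? The forecaster reasoned that the chlorine on C9 would push the largest share of the occupied orbital to the C3 end. It reasoned that the bromine on C8 would leave C7 as the more electrophilic and more accessible carbon. The forecaster concluded that C3-C7 should be the tighter contact, and that the contact of the two halogen-bearing carbons should stay stretched. How high should the climb be? The forecaster judged that the ring partner would react readily and that bromine would help further. It thought that bringing the chlorinated chain into the reacting shape would cost something in return. With one contact only partly made and the other hardly started, the forecaster expected an early transition state.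

What has to be known to test this? The geometry of the saddle point comes up at once, where the reacting atoms form a ring of six atoms in the endo arrangement. The optimised structure has C3-C7 at 1.89 Å at the transition state. On this distance, the forecast of 2.12 Å for C3-C7 is 0.23 Å longer than the calculated value. And the other contact? The same structure shows C9-C8 at 2.83 Å. The forecast of 2.60 Å for C9-C8 is 0.23 Å shorter than the calculated value.

A distance alone does not tell how much bonding is there, so a measure of bonding is needed; the bond orders are of Wiberg's kind, in the IAO basis, at B3LYP-D3(BJ)/def2-SVP. By that measure C3-C7 has covered 58% of the way to its product bond order at the transition state, and C9-C8 has covered 17% of the way to its product bond order. Across both, on average the two forming bonds stand at 38% of their change in bond order. As to where the saddle point stands on the path, the blind forecast that the transition state would be early holds: the transition state is early.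

What does it cost to reach this geometry? An energy needs a convention: barriers are counted from the separated molecules; unless something else is named they are given in electronic energy, in the gas phase, at ωB97M-V/def2-TZVP//B3LYP-D3(BJ)/def2-SVP. How is the cost shared between the two molecules? In the decomposition, the 24.0 kcal/mol of electronic energy to distort partner A, the 13.9 kcal/mol of electronic energy to distort partner B and the electronic interaction energy of -23.8 kcal/mol between them add up to the barrier of 14.1 kcal/mol in electronic energy above the separated molecules at B3LYP-D3(BJ)/def2-SVP in the gas phase. How much does the choice of method matter for the height? A second functional on the same geometry yields a barrier in electronic energy above the separated molecules at PBE0-D3(BJ)/def2-TZVP//B3LYP-D3(BJ)/def2-SVP in the gas phase that comes to 15.7 kcal/mol. A third yields a barrier in electronic energy above the separated molecules at ωB97X-D/def2-TZVP//B3LYP-D3(BJ)/def2-SVP in the gas phase that comes to 23.9 kcal/mol. The reference method returns a barrier in electronic energy above the separated molecules at ωB97M-V/def2-TZVP//B3LYP-D3(BJ)/def2-SVP in the gas phase that comes to 23.4 kcal/mol. Against that value, the blind forecast of 15.0 kcal/mol for the barrier in electronic energy above the separated molecules at ωB97M-V/def2-TZVP//B3LYP-D3(BJ)/def2-SVP in the gas phase lies 8.4 kcal/mol under the calculated value.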